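`CC(C)[C:7]1=[C:5](C(F)(F)F)[CH2:9][N:6]=[N:1][CH2:2]1>>CC(C)[C:7]([C:5](C(F)(F)F)=[CH2:9])=[CH2:2].[N:6]#[N:1]`

`FC(F)(F)O[C:7]1=[C:5](C(F)(F)F)[CH2:9][N:6]=[N:1][CH2:2]1>>FC(F)(F)O[C:7]([C:5](C(F)(F)F)=[CH2:9])=[CH2:2].[N:6]#[N:1]`

The two reactions shown share their class: either one, taken from left to right as drawn, is a retro-Diels-Alder loss of dinitrogen from a 3,6-dihydropyridazine to a diene.

Both reactions start from one molecule, end in two, and change the same bonds between the same labelled atoms. Each left-hand side is a molecule with a six-membered ring of four carbons and two nitrogens. The ring runs from C7 through C5, C9, N6, N1 and C2 and closes back on C7, and C5-C7 and N1-N6 are its double bonds. Each right-hand side holds an open-chain diene and a molecule of dinitrogen. C9-N6 and C2-N1 break, which opens the ring and separates N1 and N6 from the carbon chain. C5-C7 drops to a single bond. C9-C5 and C7-C2 are double bonds on the right-hand side, with C9 and C2 as the methylene ends of the diene, and N1-N6 is a triple bond there. The one group that is changed stands on C7. In the isopropyl member it is the isopropyl group, bound to C7 through its central carbon; in the trifluoromethoxy member it is the trifluoromethoxy group, bound to C7 through its oxygen. On both sides of each reaction the group therefore sits on an atom whose bonds change. C7 is bonded to C2, one of the two carbons that lose a bond to nitrogen, and C5 lies between C7 and C9, the other.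

Gas phase and electronic energy are common to the four reaction energies; reactants and products keep the structures optimised at B3LYP-D3(BJ)/def2-SVP, at whichever level their energy is computed; two reaction energies within 1.0 kcal/mol of each other are too close to call; otherwise the more negative one is named as the lower; a reaction energy is, for both members, the difference between the separate, relaxed molecules of the two sides, left-hand side subtracted from right-hand side.

The reaction energies at M06-2X/def2-TZVP are -35.4 kcal/mol (the isopropyl member) and -40.2 kcal/mol (the trifluoromethoxy member): the trifluoromethoxy member is lower in reaction energy by 4.8 kcal/mol.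

The isopropyl member's reaction energy at ωB97M-V/def2-TZVP amounts to -34.4 kcal/mol, the trifluoromethoxy member's to -38.5 kcal/mol: a difference of 4.1 kcal/mol, and the trifluoromethoxy member lies lower.

On paper, the trifluoromethoxy member's reaction forwards and the isopropyl member's backwards add up to an exchange, whose energy is the trifluoromethoxy member's reaction energy less the isopropyl member's.

Between M06-2X/def2-TZVP and ωB97M-V/def2-TZVP the shifts in reaction energy are +1.0 kcal/mol for the isopropyl member, +1.7 kcal/mol for the trifluoromethoxy member; that takes the difference from -4.8 kcal/mol to -4.1 kcal/mol: a change of 0.7 kcal/mol.

Within the class (315 counted pairs from 253 reactions), this change of level shifts a reaction energy by 1.2 kcal/mol and the difference within a pair by 0.3 kcal/mol, median sizes; in eight pairs out of ten the difference changes by at most 0.6 kcal/mol; a lower member can be named at M06-2X/def2-TZVP in 227 pairs: at ωB97M-V/def2-TZVP the same member is lower in 211, the other in none, and the call is too close in 16; that count includes this pair.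

For a pair of the class that was not counted, the difference at M06-2X/def2-TZVP is kept as the estimate at ωB97M-V/def2-TZVP, with 0.6 kcal/mol either way covering eight cases out of ten; in 211 of the 227 ranked pairs the lower member stays the same; one reaction energy alone shifts by 1.2 kcal/mol in the median, at least double the 0.3 kcal/mol of a difference; agreement between the two settings is counted; the accuracy of either level is a separate matter.

This pair's own difference changes by 0.7 kcal/mol between the two settings, outside the rule's 0.6 kcal/mol; at M06-2X/def2-TZVP as at ωB97M-V/def2-TZVP, the lower reaction energy belongs to the trifluoromethoxy member.

How often such an estimate holds was counted on some computed cases of the class; for further cases it may hold less often.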